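Read from left to right, `CC(=O)[CH:2]=[N+:1]=[N-:3].COC[C:8](C)=[S:7]>>COC[C@@:8]1(C)[N:3]=[N:1][C@@H:2](C(C)=O)[S:7]1` places an acetyl group and one hydrogen on C2, the carbon end of the diazo unit, and a methyl group and a methoxymethyl group on C8, the carbon of the thiocarbonyl group. As drawn, from left to right, this step is a 1,3-dipolar cycloaddition of a diazo compound to a thiocarbonyl group. In `CC(=O)[CH:2]=[N+:1]=[N-:3]`, C2 is double-bonded to N1, which carries the formal positive charge, and N1 is double-bonded to the terminal atom N3, which carries the formal negative charge. In `COC[C:8](C)=[S:7]`, C8 is double-bonded to S7, both atoms uncharged as drawn. Two bonds form: C2-S7 joins the carbon end of the diazo unit to sulfur, and N3-C8 joins its terminal nitrogen to the thiocarbonyl carbon. C2-N1 drops to a single bond, and S7-C8 drops to a single bond. The product `COC[C@@:8]1(C)[N:3]=[N:1][C@@H:2](C(C)=O)[S:7]1` is new in its ring of five atoms, in which sulfur bridges C2 and C8 and the two nitrogen atoms link the same carbons by the other route. C2 now bears sulfur, nitrogen, hydrogen and the acetyl group; C8 bears sulfur, nitrogen, the methyl group and the methoxymethyl group; each is drawn as a stereocentre of defined configuration, and the formal charges are gone. The two barriers are taken from the separated molecules; one level serves throughout, B3LYP-D3(BJ)/def2-SVP, for geometries and harmonic frequencies too; free energies are for ideal gases at 1 atm each, 298.15 K; in this class two molecules meet at the saddle point. To the electronic barrier are added the changes in zero-point energy and thermal enthalpy and the entropy term, which is minus the temperature times the change in entropy. The electronic barrier of this step, 2.4 kcal/mol, becomes 18.3 kcal/mol in free energy: the correction amounts to +15.9 kcal/mol. Two molecules become one unit at the saddle point, so free motion turns into vibration: the entropy term alone comes to +15.0 kcal/mol. +14.4 kcal/mol is the median correction over 44 of the class's steps, and +13.7 kcal/mol to +14.9 kcal/mol holds four in five of them; the step told here lies over that range. To estimate a further step of this class, add 14.4 kcal/mol to its electronic barrier and expect to be within 0.7 kcal/mol, as for at least four in five counted steps. This step's own sum, 16.8 kcal/mol, misses the computed 18.3 kcal/mol by 1.5 kcal/mol: outside the margin.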